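Question: how far along its path does the saddle point of this step lie, how does that go with the reaction energy, and does the step go with its class?

At the reactant end of the path, before any bond has started to change, the step stands as drawn: `C[C:7]1=[CH:3][CH:6]=[C:4](c2ccccc2)[CH2:1][S:5](=O)(=O)[CH2:10]1>>C[C:7](/[CH:3]=[CH:6]\[C:4](c1ccccc1)=[CH2:1])=[CH2:10].O=[S:5]=O`. As drawn, from left to right, this step is a cheletropic loss of sulfur dioxide from a 2,7-dihydrothiepine 1,1-dioxide to a hexa-1,3,5-triene whose middle double bond is cis along the chain.

The reactant `C[C:7]1=[CH:3][CH:6]=[C:4](c2ccccc2)[CH2:1][S:5](=O)(=O)[CH2:10]1` holds a seven-membered ring of six carbon atoms and one sulfur atom. Going round that ring from the sulfur, S5 is bonded to C1, C1 to C4, C4 to C6, C6 to C3, C3 to C7, C7 to C10, and C10 back to S5. Two carbon-carbon double bonds stand in the ring, C4-C6 and C3-C7, and the single bond C6-C3 joins them. S5 carries two oxygen atoms, each doubly bonded, and both of them stay on it in the product.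

Now the groups at the reacting atoms. C1 and C10 are methylene carbons, each bonded to S5 and each holding two hydrogens. C4, the neighbour of C1, bears the phenyl group. C7, the neighbour of C10, bears a methyl group. C3 and C6 carry one hydrogen each and no other group. The two sides of the sulfur atom thus differ as drawn: a phenyl group on the carbon next to C1, a methyl group on the carbon next to C10.

Two bonds break in this step, C1-S5 and C10-S5, and S5 leaves with its two oxygen atoms as sulfur dioxide, `O=S=O`. No pair of atoms that was unbonded in the reactant becomes bonded. The six carbon atoms of the ring stay linked and open into a chain, the triene `[CH2:10]=[C:7](C)/[CH:3]=[CH:6]\[C:4](=[CH2:1])c1ccccc1`, with C1 and C10 at its two ends. Along that chain the double bonds shift. C1-C4 rises to a double bond, C6-C3 rises to a double bond, and C7-C10 rises to a double bond. C4-C6 drops to a single bond, and C3-C7 drops to a single bond. The phenyl group stays on C4 and the methyl group stays on C7, and the chain ends in two methylene carbons.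

Counted from the minimum at the reactant end of the path, the energies are electronic, at B3LYP-D3(BJ)/def2-SVP in the gas phase; how far a bond has come is measured by the share made of its change in Wiberg bond order from end to end of the path. The barrier comes to 23.2 kcal/mol, the reaction energy to +13.9 kcal/mol. At the saddle point C1-S5 measures 2.19 Å (bond order 0.39) and C10-S5 measures 2.54 Å (bond order 0.18). 63%: so far, on the mean, the two breaking bonds have come at the saddle point; over 106 steps of the class, computed alike, the median is 64%, and the middle eight tenths run from 59% to 67%: this step lies inside that span. Cut in two at their median reaction energy, +12.3 kcal/mol, these steps part so: the less uphill half has its saddle points at a median of 63%, the other half at 65%: 2 points apart, the less uphill half the less far along, but step by step the tie is weak (a correlation of +0.47 between reaction energy and progress; under +0.50): in this class the two halves do not part clearly; this step is of the more uphill half. Taken class by class, 167 classes computed alike: the classes' saddle points lie at a median of 26% in the third with the most downhill median reaction energies (-107.9 kcal/mol to -35.0 kcal/mol), 39% in the middle third, 51% in the third at the uphill end (-7.8 kcal/mol to +38.4 kcal/mol); this step's class, at +12.3 kcal/mol, belongs to the last third; for related steps textbooks know this direction, the more downhill the earlier the saddle point, as the Hammond postulate. In this step's class the bonds have come within 5 points of the class's median in eight of ten or more of the steps: so much to allow for on a next step of the class. With the geometries unchanged, a better level, ωB97M-V/def2-TZVP, gives this step a barrier of 39.6 kcal/mol and a reaction energy of +23.2 kcal/mol. At ωB97M-V/def2-TZVP the median reaction energy for this step's class would be about +22 kcal/mol in place of +12.3 kcal/mol.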